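`[Pd+:3]<-1<-2(<-[CH2:6]=[CH:1]2C#N)(<-[P:5](C(C)C)(C(C)C)CC[P:2]1(C(C)C)C(C)C)[c:4]1c(n(nc1C)C)C(Nc1sc(nn1)C(F)(F)F)=O`

Next to the palladium atom Pd3 sit a pyrazole ring held through its carbon C4, an alkene C1-C6 held side-on, and the phosphorus atoms P2 and P5 of a chelate ring. The step is drawn here: `[Pd+:3]<-1<-2(<-[CH2:6]=[CH:1]2C#N)(<-[P:5](C(C)C)(C(C)C)CC[P:2]1(C(C)C)C(C)C)[c:4]1c(n(nc1C)C)C(Nc1sc(nn1)C(F)(F)F)=O>>[Pd+:3]<-12(<-[c:4]3(c(nn(c3C(=O)Nc3sc(C(F)(F)F)nn3)C)C)[CH2:6][C@@H:1]2C#N)<-[P:5](C(C)C)(C(C)C)CC[P:2]1(C(C)C)C(C)C`

The neural network potential OrbMol v2 provided the energies and geometries. The alkene carries a nitrile group on C1, while C6 is its methylene end. The pyrazole bears methyl groups on a ring nitrogen and on a ring carbon, and the ring carbon next to C4 holds an amide whose nitrogen is bonded to a thiadiazole ring with a trifluoromethyl group. The step is the shift of an aryl carbon from cationic palladium to a bound alkene. As drawn, C4-C6 forms, Pd3-C6 breaks, C1-C6 drops from a double to a single bond, Pd3-C1 turns from a dative into a single bond and Pd3-C4 loosens. At the start Pd3 holds bis(diisopropylphosphino)ethane. In the end structure, C6 links C4 to C1, and Pd3, C4, C6 and C1 make up a ring, with the nitrile group still on C1 and a defined configuration drawn at that carbon. At the end C4 still fills a site on Pd3, and the drawing gives this looser hold as an arrow.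

The drawing leaves several matters open. Which atoms stand opposite each other on Pd3, and where does the alkene lie relative to the other ligands? On Pd3, C4 lies opposite P5 at the start and C1 opposite P2 at the end; rearranged forms were not examined. The alkene starts near the plane of the other ligands, so no turn from an upright form is in the barrier. How far apart are the carbons that join, and how firmly does Pd3 keep C4 on the way? C4-C6 runs from 2.70 Å before the step to 2.08 Å at the saddle point and to 1.52 Å after the step. Pd3-C4 is 2.07 Å before the step and 2.12 Å in the transition structure. When does Pd3 release C6? Pd3-C6 goes from 2.39 Å through 2.40 Å in the transition structure to 2.70 Å. What happens to the alkene unit itself as it takes up the aryl carbon? At the saddle point C1-C6 stands at 1.42 Å; it is 1.36 Å before the step and 1.53 Å after the step. At the saddle point Pd3-C1 is 2.17 Å, after the step 2.08 Å. How do the phosphorus atoms and their chelate respond? Pd3-P5 is 2.39 Å before the step, 2.33 Å in the transition structure and 2.26 Å after the step. Pd3-P2 moves from 2.29 Å through 2.32 Å at the saddle point to 2.37 Å. Before the step the angle P5-Pd3-P2 is 84°, at the transition state 84°, after the step 86°.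

What does the passage cost in energy, and where does it end? OrbMol v2 was fitted to ωB97M-V/def2-TZVPD; a small network taught at that level on similar steps corrected its electronic energies. The system holds one positive charge overall, and the counterion was left out. Counting starts at the starting minimum, in gas-phase electronic energy. The path runs through a saddle point 6.5 kcal/mol above the start. One starting conformer underlies the barrier. Counted from the start, the final form is 20.9 kcal/mol lower, and the final form faces a return barrier of 27.4 kcal/mol. Only this one step of the cycle was calculated.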